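The question is how high the barrier of the step `C1C[C:7](=[CH2:9])[C:8]1=[CH2:5].c1coc(C[CH:3]=[O:2])c1>>c1coc(C[C@H:3]2[CH2:5][C:8]3=[C:7](CC3)[CH2:9][O:2]2)c1` is, and what that number depends on.

The bonds to be made are C5-C3 and C9-O2. C3-O2 drops to a single bond, C5-C8 drops to a single bond, C7-C9 drops to a single bond, and C8-C7 rises to a double bond. The diene `[CH2:5]=[C:8]1CC[C:7]1=[CH2:9]` offers its two methylene ends, C5 and C9, and the heterodienophile `[O:2]=[CH:3]Cc1ccco1` offers C3 and O2. C5 ends up joined to C3, and C9 ends up joined to O2. The product `c1coc(C[C@H:3]2[CH2:5][C:8]3=[C:7](CC3)[CH2:9][O:2]2)c1` therefore holds a new ring of six atoms: O2, C3, C5, C8, C7 and C9. The four-membered ring of the diene stays in place. The step drawn here, read from left to right, is a hetero-Diels-Alder reaction of a diene with a heterodienophile. At the saddle point the reacting atoms form a ring of six atoms, and the transition state is endo.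

How high does that saddle point stand? In which kind of energy is its height counted, and at which level of theory? What becomes of the number when each of these changes?

What follows is electronic energy at ωB97M-V/def2-TZVP on geometries from B3LYP-D3(BJ)/def2-SVP in the gas phase, with each barrier counted from the separated molecules, wherever nothing else is named. The starting figure is a barrier that comes to 23.2 kcal/mol above the separated molecules, in electronic energy at ωB97M-V/def2-TZVP//B3LYP-D3(BJ)/def2-SVP in the gas phase.

Now the kind of energy, one term at a time. Zero-point energy comes in next, and the saddle point stands at a barrier that comes to 25.6 kcal/mol above the separated molecules, in electronic energy with zero-point energy at ωB97M-V/def2-TZVP//B3LYP-D3(BJ)/def2-SVP in the gas phase. Enthalpy is the following kind, with a barrier that comes to 24.6 kcal/mol above the separated molecules, in enthalpy at ωB97M-V/def2-TZVP//B3LYP-D3(BJ)/def2-SVP in the gas phase. The free energy of activation is the difference in Gibbs free energy between the saddle point and the separated reactants in a chosen standard state. The first free-energy figure is a barrier that comes to 39.2 kcal/mol above the separated molecules, in free energy (harmonic, 1 atm) at ωB97M-V/def2-TZVP//B3LYP-D3(BJ)/def2-SVP in the gas phase. The treatment of low modes is the next choice, and it gives a barrier that comes to 39.5 kcal/mol above the separated molecules, in free energy (low modes after Grimme, 1 atm) at ωB97M-V/def2-TZVP//B3LYP-D3(BJ)/def2-SVP in the gas phase. The standard state is the remaining choice. For the harmonic treatment it leads to a barrier that comes to 37.3 kcal/mol above the separated molecules, in free energy (harmonic, 1 M) at ωB97M-V/def2-TZVP//B3LYP-D3(BJ)/def2-SVP in the gas phase. For the low modes it leads to a barrier that comes to 37.6 kcal/mol above the separated molecules, in free energy (low modes after Grimme, 1 M) at ωB97M-V/def2-TZVP//B3LYP-D3(BJ)/def2-SVP in the gas phase.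

The structures now stay fixed while the method changes. Level after level on the same structures (the saddle point and the minima on both sides, from B3LYP-D3(BJ)/def2-SVP), the barrier in electronic energy above the separated molecules in the gas phase reads 17.7 kcal/mol at B3LYP-D3(BJ)/def2-SVP, 16.7 kcal/mol at B3LYP-D3(BJ)/6-31G(d), 21.4 kcal/mol at M06-2X/6-311+G(d,p), 20.7 kcal/mol at ωB97X-D/def2-SVP and 23.2 kcal/mol at ωB97M-V/def2-TZVP. How far do two of these stand from the level that made the geometries? With B3LYP-D3(BJ)/def2-SVP as the reference, M06-2X/6-311+G(d,p)//B3LYP-D3(BJ)/def2-SVP gives a barrier, counted from the separated molecules, that is 3.7 kcal/mol higher, in electronic energy in the gas phase. With B3LYP-D3(BJ)/def2-SVP as the reference, ωB97X-D/def2-SVP//B3LYP-D3(BJ)/def2-SVP gives a barrier, counted from the separated molecules, that is 3.0 kcal/mol higher, in electronic energy in the gas phase.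

Where does the step lead? The step has a reaction energy that comes to -17.7 kcal/mol between the minima at the two ends of the path, in electronic energy at ωB97M-V/def2-TZVP//B3LYP-D3(BJ)/def2-SVP in the gas phase. The path shows a reaction energy that comes to -14.5 kcal/mol between the minima at the two ends of the path, in electronic energy at B3LYP-D3(BJ)/def2-SVP in the gas phase.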